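We start at the reactant end of the path, with the ring on the board as it is drawn, and we read the whole step from its structures: `C[C:6]1(C)[CH:3]=[CH:5][CH:1]=[C:4](Cl)[S:9]1>>C[C:6](C)=[CH:3]/[CH:5]=[CH:1]\[C:4](Cl)=[S:9]`. On the left we have a ring of six atoms, five carbons and one sulfur. S9 is bonded to C4 and to C6. C6 is the saturated ring carbon, and it carries two methyl groups. C4 carries the chlorine. Between them runs a chain of ring carbons, C3, C5 and C1, each with one hydrogen. C3-C5 is drawn as a double bond, C1-C4 is drawn as a double bond, and C5-C1 is drawn as a single bond. On the right the ring is gone and an open chain stands in its place, with sulfur at one end and the two methyl groups at the other. S9-C6 breaks. S9-C4 rises to a double bond, C6-C3 rises to a double bond and C5-C1 rises to a double bond. C3-C5 drops to a single bond and C1-C4 drops to a single bond.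

The step drawn here, read from left to right, is a six-electron ring opening of a 2H-thiopyran, in which the bond from sulfur to the saturated ring carbon breaks, to an open-chain thiocarbonyl compound with a cis middle double bond.

That much we read from the drawing; the rest we ask of the calculation. Two conventions go on the board. The setting, unless another is named: electronic energy, B3LYP-D3(BJ)/def2-SVP, the gas phase, with a barrier measured from the minimum at the reactant end of the path. The bond orders are of Wiberg's kind, in the IAO basis and the charges are IAO charges. Along the path the bonds change in one stage.

We keep our eye on S9-C6, the bond that breaks. What do we find at S9-C6 around the middle of the stretch? At 52% of the stretch of the path in which the bonds change, the electronic energy at B3LYP-D3(BJ)/def2-SVP in the gas phase is 19.7 kcal/mol above the minimum at the reactant end of the path, with S9-C6 at 2.43 Å (bond order 0.53). And where along the stretch has S9-C6 reached the middle of its own change? S9-C6 has made half of its change by 55% of the stretch of the path in which the bonds change.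

Where does the transition state lie? The transition state comes at 68% of that stretch. Judged by how far the bond change has come at the transition state, 68% (under 40% early, over 60% late), the transition state is late; the per cent of the stretch says where it lies on the way, which is another measure. How high does it stand? The calculation gives a barrier of 21.1 kcal/mol at B3LYP-D3(BJ)/def2-SVP in the gas phase, in electronic energy, above the minimum at the reactant end of the path. Beside it stands a barrier of 29.8 kcal/mol at ωB97M-V/def2-TZVP//B3LYP-D3(BJ)/def2-SVP in the gas phase, in electronic energy, above the minimum at the reactant end of the path.

What remains of S9-C6 at the far edge of the stretch? At 100% of the stretch of the path in which the bonds change, the electronic energy at B3LYP-D3(BJ)/def2-SVP in the gas phase is 18.3 kcal/mol above the minimum at the reactant end of the path, with S9-C6 at 2.85 Å (bond order 0.08). The point at 100% of that stretch is not the path's end: its energy stands 6.1 kcal/mol above the minimum at the product end of the path. The step carries a 12.2 kcal/mol reaction energy at B3LYP-D3(BJ)/def2-SVP in the gas phase, in electronic energy, between the minima at the two ends of the path. This step's reaction energy is better taken from ωB97M-V/def2-TZVP, which on the same geometries gives +19.2 kcal/mol.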